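`[NH:4]=[CH2:9].C=[CH:8][CH:1](NC)[OH:7]`

Six atoms carry every change in this step, and at the saddle point they form a ring: C9, N4, H7, O7, C1 and C8. The two molecules that supply them are `[NH:4]=[CH2:9]` and `C=[CH:8][CH:1](NC)[OH:7]`.

What is bonded to what at the start? In the molecule with the hydroxyl group, C1 holds that group O7-H7, the methylamino group and the vinyl carbon C8. In the imine C9 is joined to N4 by a double bond.

Which bonds must change to reach `CN[CH:1]=[O:7]` and `C=[CH:8][CH2:9][NH2:4]`? C9-C8 forms and N4-H7 forms. C8-C1 breaks and H7-O7 breaks. C1-O7 rises to a double bond, and C9-N4 drops to a single bond. The vinyl group thus passes from C1 to C9 while the hydrogen H7 passes from O7 to N4, which leaves a formamide and an allyl amine.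

How high is the saddle point of this exchange, and how does the answer depend on the level that is asked? A convention comes before any energy: the level is B3LYP-D3(BJ)/def2-SVP in the gas phase and the energies are given in electronic energy, unless something else is named; a barrier is counted from the separated molecules. The geometries of the saddle point and of the minima were optimised at that level, and each other level is a single point on them.

What does the geometry's own level say? The computed result is a barrier of 33.1 kcal/mol in electronic energy above the separated molecules at B3LYP-D3(BJ)/def2-SVP in the gas phase. For the whole step it finds a reaction energy of -30.3 kcal/mol in electronic energy between the separate, relaxed molecules of the two sides at B3LYP-D3(BJ)/def2-SVP in the gas phase.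

What comes of the same basis set with the dispersion term left out? The calculation gives a barrier of 39.0 kcal/mol in electronic energy above the separated molecules at B3LYP/def2-SVP//B3LYP-D3(BJ)/def2-SVP in the gas phase. Against the geometry's own level, in electronic energy in the gas phase, the change from B3LYP-D3(BJ)/def2-SVP to B3LYP/def2-SVP//B3LYP-D3(BJ)/def2-SVP raises the barrier, counted from the separated molecules, by 5.9 kcal/mol. The two sides are then separated by a reaction energy of -31.0 kcal/mol in electronic energy between the separate, relaxed molecules of the two sides at B3LYP/def2-SVP//B3LYP-D3(BJ)/def2-SVP in the gas phase.

And the next level by name? Here one obtains a barrier of 45.0 kcal/mol in electronic energy above the separated molecules at M06-2X/def2-TZVP//B3LYP-D3(BJ)/def2-SVP in the gas phase. In electronic energy in the gas phase, the change from B3LYP-D3(BJ)/def2-SVP to M06-2X/def2-TZVP//B3LYP-D3(BJ)/def2-SVP raises the barrier, counted from the separated molecules, by 11.9 kcal/mol. Alongside it stands a reaction energy of -26.4 kcal/mol in electronic energy between the separate, relaxed molecules of the two sides at M06-2X/def2-TZVP//B3LYP-D3(BJ)/def2-SVP in the gas phase.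

What of the remaining level? Its single points yield a barrier of 45.7 kcal/mol in electronic energy above the separated molecules at ωB97M-V/def2-TZVP//B3LYP-D3(BJ)/def2-SVP in the gas phase, with a reaction energy of -26.6 kcal/mol in electronic energy between the separate, relaxed molecules of the two sides at ωB97M-V/def2-TZVP//B3LYP-D3(BJ)/def2-SVP in the gas phase. In electronic energy in the gas phase, the change from B3LYP-D3(BJ)/def2-SVP to ωB97M-V/def2-TZVP//B3LYP-D3(BJ)/def2-SVP raises the barrier, counted from the separated molecules, by 12.6 kcal/mol.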